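What has to happen to the bonds in `C[CH:9]=[C:4]=O.FC[CH:8]=[O:1]>>C[C@H:9]1[C:4](=O)[O:1][C@H:8]1CF`, and how high is the barrier of that step?

As drawn, from left to right, this step is a [2+2] cycloaddition of a ketene with a carbonyl compound to a beta-lactone.

Two bonds have to be made, C9-C4 staying in place while C9-C8 and C4-O1 form, and no bond on the drawing has to break. The two other bonds that change are double bonds as drawn: C9-C4 drops to a single bond, and C8-O1 drops to a single bond.

Take the two molecules in turn. The left-hand molecule, `C[CH:9]=[C:4]=O`, is a ketene: a chain of three atoms, C9, C4 and an oxygen, joined by two double bonds. C9 carries a methyl group and one hydrogen. C4 carries nothing beyond its two partners in those double bonds, C9 on one side and the oxygen on the other. That oxygen bears no label, and its double bond to C4 stands on both sides of the arrow.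

The partner, `FC[CH:8]=[O:1]`, is an aldehyde. C8 is its carbonyl carbon, double bonded to O1 and carrying one hydrogen and a fluoromethyl group. O1 carries nothing else. The fluorine stands on the carbon next to C8, and that carbon keeps all its bonds as drawn. Each molecule gives two adjacent atoms to the new bonds: C9 and C4 from the ketene, C8 and O1 from the aldehyde.

What is new in the product, `C[C@H:9]1[C:4](=O)[O:1][C@H:8]1CF`, is a four-membered ring of three carbons and one oxygen, closed by C9-C8 and C4-O1. C4 now bears O1 in the ring and the unlabelled oxygen by its double bond. C9 bears its methyl group and hydrogen, C8 its fluoromethyl group and hydrogen, and both are drawn as stereocentres.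

Both barriers count from the separated molecules, at B3LYP-D3(BJ)/def2-SVP, with geometries and harmonic frequencies of that level, as ideal gases at 298.15 K and 1 atm each; in this class two molecules meet at the saddle point. A Gibbs free energy of activation adds to the electronic barrier the changes in zero-point energy, thermal enthalpy and, times minus the temperature, entropy. The barrier goes from 18.7 kcal/mol in electronic energy to 33.1 kcal/mol in free energy: by +14.4 kcal/mol. Two molecules become one unit at the saddle point, so free motion turns into vibration: the entropy term alone comes to +13.4 kcal/mol. Four in five of 380 counted reactions of the class show a correction from +13.6 kcal/mol to +15.1 kcal/mol, median +14.2 kcal/mol; here it lies inside that range. Among these reactions a correction of +14.2 kcal/mol brought the electronic barrier to the one in free energy, within a margin of 0.9 kcal/mol, in at least four cases in five. This reaction's own sum, 32.9 kcal/mol, misses the computed 33.1 kcal/mol by 0.2 kcal/mol: inside the margin.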